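Let us put the step on the board: `CNC(=O)[C:2](/[CH:5]=[CH:3]/CCC[CH:7]=[CH2:4])=[CH2:6]>>CNC(=O)[C:2]1=[CH:5][C@@H:3]2CCC[C@@H:7]2[CH2:4][CH2:6]1`. Two bonds have to form, C3-C7 and C6-C4. C3-C5, C2-C6 and C7-C4 each drop to a single bond, and C5-C2 rises to a double bond. Three methylene groups link C3 and C7 in the chain. The product holds a five-membered ring fused to a six-membered ring. The step drawn here, read from left to right, is an intramolecular Diels-Alder reaction. The saddle point has a cis ring fusion.

Now we ask how high this saddle point stands. Which number do we call the barrier of this step? Which kind of energy do we quote, and from where do we count? We need a convention on the board, and here it is: what follows is electronic energy at ωB97M-V/def2-TZVP on geometries from B3LYP-D3(BJ)/def2-SVP in the gas phase wherever nothing else is named, with each barrier counted from the reactant at its lowest located minimum. For this saddle point, the calculation gives a barrier in electronic energy above the reactant at its lowest located minimum at ωB97M-V/def2-TZVP//B3LYP-D3(BJ)/def2-SVP in the gas phase that comes to 23.6 kcal/mol.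

Let us walk through the kinds of energy, one at a time. With the zero-point energy in the count, we reach a barrier in electronic energy with zero-point energy above the reactant at its lowest located minimum at ωB97M-V/def2-TZVP//B3LYP-D3(BJ)/def2-SVP in the gas phase that comes to 24.0 kcal/mol. At the geometry method itself, going from electronic energy to electronic energy with zero-point energy at B3LYP-D3(BJ)/def2-SVP in the gas phase moves the barrier, counted from the reactant at its lowest located minimum, by 0.4 kcal/mol, which counts as about the same.

Enthalpy is our next stop. The enthalpy of activation is the difference in enthalpy between the saddle point and the reactant. Here the calculation has a barrier in enthalpy above the reactant at its lowest located minimum at ωB97M-V/def2-TZVP//B3LYP-D3(BJ)/def2-SVP in the gas phase that comes to 22.8 kcal/mol. Alongside it, going from electronic energy to enthalpy at B3LYP-D3(BJ)/def2-SVP in the gas phase moves the barrier, counted from the reactant at its lowest located minimum, by 0.8 kcal/mol, which counts as about the same.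

Then we write down free energy, where we find a barrier in free energy (harmonic, 1 atm) above the reactant at its lowest located minimum at ωB97M-V/def2-TZVP//B3LYP-D3(BJ)/def2-SVP in the gas phase that comes to 26.5 kcal/mol. Going from electronic energy to free energy (harmonic, 1 atm) at B3LYP-D3(BJ)/def2-SVP in the gas phase raises the barrier, counted from the reactant at its lowest located minimum, by 2.9 kcal/mol. What happens when we treat the low modes in another way? The board now carries a barrier in free energy (low modes after Grimme, 1 atm) above the reactant at its lowest located minimum at ωB97M-V/def2-TZVP//B3LYP-D3(BJ)/def2-SVP in the gas phase that comes to 25.6 kcal/mol. And going from electronic energy to free energy (low modes after Grimme, 1 atm) at B3LYP-D3(BJ)/def2-SVP in the gas phase raises the barrier, counted from the reactant at its lowest located minimum, by 2.0 kcal/mol.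

What about the standard state? For the other standard state we write a barrier in free energy (harmonic, 1 M) above the reactant at its lowest located minimum at ωB97M-V/def2-TZVP//B3LYP-D3(BJ)/def2-SVP in the gas phase that comes to 26.5 kcal/mol. Next to it goes a barrier in free energy (low modes after Grimme, 1 M) above the reactant at its lowest located minimum at ωB97M-V/def2-TZVP//B3LYP-D3(BJ)/def2-SVP in the gas phase that comes to 25.6 kcal/mol.

Now the starting point of the count. Everything so far starts from the reactant at its lowest located minimum. The minimum at the reactant end of the path is a starting point of its own, and from there we have a barrier in electronic energy above the minimum at the reactant end of the path at ωB97M-V/def2-TZVP//B3LYP-D3(BJ)/def2-SVP in the gas phase that comes to 21.7 kcal/mol.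

Where does the step lead? The step has a reaction energy in electronic energy between the minima at the two ends of the path at ωB97M-V/def2-TZVP//B3LYP-D3(BJ)/def2-SVP in the gas phase that comes to -42.0 kcal/mol. The step shows a reaction energy in electronic energy between the minima at the two ends of the path at B3LYP-D3(BJ)/def2-SVP in the gas phase that comes to -39.7 kcal/mol.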